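`C[O:8][c:1]1[n:7][nH:6][cH:9][cH:4]1`

The bonds that change in this step lie among six reacting atoms, C1, C4, C9, N6, N7 and O8, which at the saddle point form a ring of six atoms. The starting structure `C[O:8][c:1]1[n:7][nH:6][cH:9][cH:4]1` carries a methoxy group on C1 through O8, and C1 is joined within the heterocycle to N7 on one side and to C4 on the other. N7 is bonded to N6, which bears a hydrogen, and N6 is bonded to C9. The product `C[O:8][N:7]=[C:1]=[CH:4][CH:9]=[NH:6]` is an open chain. Reading one drawing against the other, O8-C1 breaks, O8-N7 forms, and N7-N6 breaks, so the methoxy oxygen moves from carbon to the neighbouring nitrogen while the heterocycle opens. In the product C1 stands between two double bonds, one to N7 and one to C4, and N6 ends the chain as an imine nitrogen on C9.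

The saddle point and the minima on both sides of it were optimised at B3LYP-D3(BJ)/def2-SVP; every other level treated below is a single point on those geometries. Two questions are then open. How high is the climb for a step that opens a ring and shifts a methoxy group in one event? And by how much does that number move when the level is changed?

A convention comes before any energy: what follows is electronic energy at B3LYP-D3(BJ)/def2-SVP in the gas phase wherever nothing else is named, with each barrier counted from the minimum at the reactant end of the path.

The shifts are taken up ahead of the absolute values. Going to the level that differs in name by the dispersion term alone, the calculation gives the following: set against B3LYP-D3(BJ)/def2-SVP, B3LYP/def2-SVP//B3LYP-D3(BJ)/def2-SVP moves the barrier, counted from the minimum at the reactant end of the path, by 0.5 kcal/mol, which counts as about the same, both in electronic energy in the gas phase. For the remaining level, set against B3LYP-D3(BJ)/def2-SVP, M06-2X/def2-TZVP//B3LYP-D3(BJ)/def2-SVP moves the barrier, counted from the minimum at the reactant end of the path, by 0.9 kcal/mol, which counts as about the same, both in electronic energy in the gas phase.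

The barriers themselves come next, in the same order of levels. According to the calculation, on the geometries optimised at B3LYP-D3(BJ)/def2-SVP, the saddle point's and those of the minima on both sides, the barrier in electronic energy above the minimum at the reactant end of the path in the gas phase comes to 106.9 kcal/mol at B3LYP-D3(BJ)/def2-SVP, 106.4 kcal/mol at B3LYP/def2-SVP and 106.0 kcal/mol at M06-2X/def2-TZVP.

The reaction energies run through the same sequence. At the geometry's own level the calculation gives a reaction energy in electronic energy between the minima at the two ends of the path at B3LYP-D3(BJ)/def2-SVP in the gas phase that comes to 65.3 kcal/mol. The next single point yields a reaction energy in electronic energy between the minima at the two ends of the path at B3LYP/def2-SVP//B3LYP-D3(BJ)/def2-SVP in the gas phase that comes to 64.8 kcal/mol. The final single point yields a reaction energy in electronic energy between the minima at the two ends of the path at M06-2X/def2-TZVP//B3LYP-D3(BJ)/def2-SVP in the gas phase that comes to 66.7 kcal/mol.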